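In `CC(=O)c1ccc([C:5]#[N+:1][N-:6][C:8](C)=[CH2:7])cc1>>CC(=O)c1ccc([C:5]2=[N:1][N:6]=[C:8](C)[CH2:7]2)cc1`, how far has the new C5-C7 bond come at the saddle point, and how high is the climb to reach it?

The step drawn here, read from left to right, is a 1,5-electrocyclisation of an N-vinyl nitrile imine.

Start with the drawing. The left side is an open chain. A benzene ring with an acetyl group at its para position carries C5, C5 is triply bonded to N1, N1 is bonded to N6, and N6 is bonded to C8. C8 bears a methyl group and a double bond to the methylene end C7. N1 carries a formal positive charge and N6 a formal negative one; the product has neither. One bond forms, C5-C7, and nothing breaks. The product is a five-membered ring. In the same step, N6-C8 rises to a double bond and C8-C7 drops to a single bond. C5-N1 is drawn triple on the left and double on the right.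

What, then, does the chain look like at the saddle point, and does charge move at its two ends on the way there? The bond orders are of Wiberg's kind, in the IAO basis and the charges are IAO charges, at B3LYP-D3(BJ)/def2-SVP. The optimised structure has a C5-C7 distance of 2.41 Å at the transition state, and the closed ring ends with a C5-C7 distance of 1.50 Å at the product end of the path. The new bond stands at a bond order of 0.32 for C5-C7 at the transition state, and C5-C7 has covered 27% of the way to its product bond order. Along the chain the same structure shows a bond order of 1.54 for C8-C7 and a bond order of 1.30 for N6-C8. The two bonds to N1 show a bond order of 1.37 for N6-N1 and a bond order of 1.98 for C5-N1. The saddle point is early. At the methylene end the calculation places -0.38 e on C7 at the reactant end of the path and -0.38 e on C7 at the transition state. At the other end it places 0.05 e on C5 at the reactant end of the path and 0.05 e on C5 at the transition state.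

How high is the climb, and where does the step end? What follows is electronic energy at ωB97X-D/def2-SVP on geometries from B3LYP-D3(BJ)/def2-SVP in the gas phase wherever nothing else is named, with each barrier counted from the reactant at its lowest located minimum. The step costs a barrier of 17.4 kcal/mol in electronic energy above the reactant at its lowest located minimum at ωB97X-D/def2-SVP//B3LYP-D3(BJ)/def2-SVP in the gas phase. It closes with a reaction energy in electronic energy between the separate, relaxed molecules of the two sides at ωB97X-D/def2-SVP//B3LYP-D3(BJ)/def2-SVP in the gas phase that comes to -48.4 kcal/mol.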